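Notes on this step, for later. What the forecaster saw: the two structures, the bonds that change, the level, the medium and what was asked. What it did not see: any number of the calculation. I want to be able to reason from that same position, so I start where it started, with the drawing.

The step as drawn: `c1cc[n:2]c(C2CC2)c1.[CH2:8]1[O:5][O:7]1>>c1cc[n+:2]([O-:5])c(C2CC2)c1.[CH2:8]=[O:7]`. The step drawn here, read from left to right, is an oxidation of a pyridine at nitrogen to its N-oxide by a dioxirane. Partner A is `c1ccc(C2CC2)[n:2]c1`, which bears N2, and partner B is `[CH2:8]1[O:5][O:7]1`, which bears O5, O7 and C8.

Partner A is a six-membered ring with one nitrogen, and a cyclopropyl group sits on the ring carbon next to that nitrogen. Partner B is a three-membered ring of one carbon and two oxygens, with nothing on the carbon except its hydrogens. Now read across the arrow: N2-O5 is a new bond, O5-O7 breaks, O5-C8 breaks and O7-C8 rises to a double bond. So O5 leaves the ring and ends up on N2, and the drawing puts a formal plus charge on N2 and a formal minus charge on O5. The remaining atoms of the ring leave as `C=O`. The other product, `[O-:5][n+:2]1ccccc1C1CC1`, keeps the cyclopropyl group on the carbon next to N2.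

The forecaster pictured N2 attacking O5 along the axis of the oxygen-oxygen bond. It reasoned that the lone pair on N2 would be a good directional nucleophile and that the unsubstituted ring would leave O5 exposed. The forecaster thought that the cyclopropyl group would raise the nucleophilicity of N2 slightly, and it thought that the same group would hamper the approach of the peroxide. The forecaster concluded that these two effects would roughly cancel, and it reasoned from there to a figure for the barrier. The forecaster expected a strongly exothermic step because a carbonyl double bond would form and the ring would open. It concluded that the transition state should lie early. There N2-O5 should still be long, and O5-O7 should be stretched moderately from its resting value.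

Now the calculation, with three questions for the saddle point: where do the atoms stand, what do the bonds look like, and what does it all cost?

Start with the bond that N2 makes. The product end of the path has an N2-O5 distance of 1.27 Å at the product end of the path, and the saddle point has an N2-O5 distance of 1.79 Å at the transition state. The forecast of 2.00 Å for N2-O5 was 0.21 Å too long.

Next comes the oxygen-oxygen bond of the ring. Partner B enters with an O5-O7 distance of 1.49 Å at the reactant end of the path, and the saddle point has an O5-O7 distance of 1.94 Å at the transition state. The forecast of 1.82 Å for O5-O7 was 0.12 Å too short, which counts as a hit.

The carbon-oxygen bond on O5 is the third one to read: an O5-C8 distance of 1.38 Å at the reactant end of the path, then an O5-C8 distance of 1.45 Å at the transition state.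

Lengths alone are hard to compare between bonds of different kinds, so bond orders come next. Charges are IAO charges and bond orders are Wiberg bond orders in the IAO basis, at B3LYP-D3(BJ)/def2-SVP. The saddle point carries a bond order of 0.50 for N2-O5 at the transition state, a bond order of 0.45 for O5-O7 and a bond order of 0.84 for O5-C8. Alongside these stands a bond order of 1.18 for O7-C8.

How far has each bond come between the two ends of the path? N2-O5 has made 40% of its change in bond order, and O5-O7 has made 55% of its change in bond order. O5-C8 has made 12% of its change in bond order. The three forming and breaking bonds have made 36% of their change in bond order on average. Along the path O5-O7 changes before O5-C8, and at the transition state, N2-O5 is further along than O5-C8. The path runs in one stage. The blind forecast that the transition state would be early holds: the transition state is early.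

Charge moves between the molecules as well: partner A has given up 0.48 e of charge at the transition state, and partner B has taken up 0.48 e of charge at the transition state.

That leaves the energies. Here the level is ωB97M-V/def2-TZVP//B3LYP-D3(BJ)/def2-SVP in the gas phase, energies are told in electronic energy and a barrier is measured from the complex of the two partners, save where something else is named. Between the two ends of the path lies a reaction energy of -29.8 kcal/mol at ωB97M-V/def2-TZVP//B3LYP-D3(BJ)/def2-SVP in the gas phase, in electronic energy, between the minima at the two ends of the path.

How is the energy of the saddle point split between the two partners? The 4.2 kcal/mol of electronic energy to distort partner A, the 32.1 kcal/mol of electronic energy to distort partner B and the electronic interaction energy of -26.9 kcal/mol between them add up to the barrier of 9.4 kcal/mol in electronic energy above the separated molecules at B3LYP-D3(BJ)/def2-SVP in the gas phase.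

Now the climb from the complex itself. The calculation gives a barrier of 22.9 kcal/mol at ωB97M-V/def2-TZVP//B3LYP-D3(BJ)/def2-SVP in the gas phase, in electronic energy, above the complex of the two partners. The blind forecast of 11.0 kcal/mol for the barrier in electronic energy above the complex of the two partners at ωB97M-V/def2-TZVP//B3LYP-D3(BJ)/def2-SVP in the gas phase was 11.9 kcal/mol too low.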